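Groups first, as drawn in `CCOC(=O)[C:2]1=[CH:9][C@H:4]2[CH2:8][CH2:5][C@@H:7]1[C:3](C#N)=[C:1]2C#N>>CCOC(=O)[c:2]1[cH:9][cH:4][c:1](C#N)[c:3](C#N)[cH:7]1.[CH2:8]=[CH2:5]`: C4 and C7 each carry one hydrogen. C7 is bonded to C2, which bears the ethyl ester group, and to C3, which bears a cyano group. C4 is bonded to C1, which bears the other cyano group, and to C9, a carbon with one hydrogen. C8 and C5 are methylene carbons joined to each other, with C8 bonded to C4 and C5 bonded to C7. The reactant is one molecule in which three two-carbon links join C4 and C7: one runs through the methylene carbons C8 and C5, one through the double bond C9-C2, and one through the double bond C3-C1, which has a cyano group on each of its carbons.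

The reaction takes the methylene pair out: C4-C8 breaks and C7-C5 breaks. C5-C8 rises to a double bond, and those two carbons, each with two hydrogens, leave as ethene. The other product holds a new benzene ring of six carbons. In that ring C4 and C7 each bear one hydrogen and have two ring neighbours.

The numbers of 34 reactions of our own computing, each, as drawn, a retro-Diels-Alder loss of an alkene from a bicyclooctadiene to an arene, stand together on a card (a summary in numbers, counted over reactions of one class) of this reaction's class; without exception they start from a bicyclooctadiene with cyano groups on both carbons of one double bond and a group on the other double bond. Electronic energies throughout, at ωB97M-V/def2-TZVP//B3LYP-D3(BJ)/def2-SVP in the gas phase; barriers are measured from the minimum at the reactant end of the path. The card's barriers: median 36.8 kcal/mol; eight in ten from 36.2 kcal/mol to 37.2 kcal/mol. Tried on its own members, each left out in turn, the median of the others misses the calculated barrier by 0.4 kcal/mol on the mean; 100% of these estimates lie within two kcal/mol. The other members' median gives this reaction 36.9 kcal/mol. Computed, this reaction's barrier comes to 36.2 kcal/mol. Held against the range that eight in ten of the card's barriers fill, this barrier lies at its lower edge, within 0.1 kcal/mol of that end. The estimate missed by 0.7 kcal/mol, too high; that is larger than the card's mean error of 0.4 kcal/mol. The card tells the two breaking bonds by their length: in each of its reactions the shorter one and the longer one; at the saddle point, for the shorter breaking bond (C7-C5 here) the card's middle eight tenths run from 2.08 Å to 2.11 Å, the card's estimate is 2.10 Å, the calculated length 2.09 Å; for the longer breaking bond (C4-C8 here) the card's middle eight tenths run from 2.12 Å to 2.16 Å, the card's estimate is 2.13 Å, the calculated length 2.15 Å.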